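`CC[S-:1].C[CH:3](C)[F:4]`

As drawn, the reacting carbon C3 carries two methyl groups, one hydrogen and the fluorine F4, while the sulfur S1 bears a formal negative charge and a single ethyl group. To fix the names, partner A is `CC[S-:1]`, which bears S1, and partner B is `C[CH:3](C)[F:4]`, which bears C3 and F4. Two bonds change in the step. S1-C3 forms, and C3-F4 breaks, so that a thioether and a free fluoride ion remain. The whole reaction is `CC[S-:1].C[CH:3](C)[F:4]>>CC[S:1][CH:3](C)C.[F-:4]`.

What can be anticipated from these structures alone? The forecaster pictured a substitution in which sulfur would approach C3 from the side opposite to fluorine. It reasoned that fluoride should be a poor leaving group because the carbon-fluorine bond was thought to be strong and short. The two methyl groups on C3 were expected to add to the barrier. The forecaster argued that a soft, polarizable thiolate would pair poorly with a hard leaving group, and that the medium would stabilise the anion before the climb. For the geometry, the forecaster expected a forming bond stretched beyond its product length and a breaking bond elongated beyond its reactant length. It judged that fluorine would have to be pushed out before sulfur could take over, so the breaking bond should be the further along of the two.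

The geometry of the saddle point comes next. The optimised structure has S1-C3 at 2.64 Å and C3-F4 at 1.99 Å at the transition state. For reference, the ends of the path show C3-F4 measuring 1.43 Å at the reactant end of the path and S1-C3 measuring 1.85 Å at the product end of the path. On the forming bond, the blind forecast of 2.45 Å for S1-C3 at the transition state was 0.19 Å too short. The forecast of 1.85 Å for C3-F4 was 0.14 Å too short, which counts as a hit.

How far has each bond come at this point? A convention is needed here: by bond order is meant the Wiberg bond order in the IAO basis, by charge the IAO charge, at B3LYP-D3(BJ)/ma-def2-SVP (with p functions on hydrogen). In these terms S1-C3 stands at 38% of its change in bond order at the transition state, whereas C3-F4 stands at 60% of its change in bond order. The calculation adds that along the path S1-C3 lags behind C3-F4. The blind forecast that C3-F4 would be further along than S1-C3 at the transition state holds: at the transition state, S1-C3 is less advanced than C3-F4. Regarding the shape of the profile, the path runs in one stage, and this is a central transition state.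

Where does the negative charge reside during the transfer? The sulfur goes from S1 with a charge of -0.91 e at the reactant end of the path to S1 with a charge of -0.64 e at the transition state. The fluorine goes from F4 with a charge of -0.40 e at the reactant end of the path to F4 with a charge of -0.75 e at the transition state.

Only now does the question of energy arise, and its convention must be stated: energies are given in electronic energy at B3LYP-D3(BJ)/def2-TZVP//B3LYP-D3(BJ)/ma-def2-SVP (with p functions on hydrogen) in a conductor-like polarizable continuum model of acetonitrile, unless something else is named, and a barrier is counted from the complex of the two partners; the geometries were optimised in that medium too. The step ends with a reaction energy of -7.1 kcal/mol in electronic energy between the minima at the two ends of the path at B3LYP-D3(BJ)/def2-TZVP//B3LYP-D3(BJ)/ma-def2-SVP (with p functions on hydrogen) in a conductor-like polarizable continuum model of acetonitrile. The climb to the saddle point is found as a barrier in electronic energy above the complex of the two partners at B3LYP-D3(BJ)/def2-TZVP//B3LYP-D3(BJ)/ma-def2-SVP (with p functions on hydrogen) in a conductor-like polarizable continuum model of acetonitrile that comes to 26.2 kcal/mol. As to this height, the blind forecast of 26.0 kcal/mol for the barrier in electronic energy above the complex of the two partners at B3LYP-D3(BJ)/def2-TZVP//B3LYP-D3(BJ)/ma-def2-SVP (with p functions on hydrogen) in a conductor-like polarizable continuum model of acetonitrile was 0.2 kcal/mol too low, which counts as a hit.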